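Bonds first, here is the step: `[Ni:6]([Br:3])(<-[P:2](C)(C)c1ccccc1)[CH2:4][CH2:1]c1ccccc1-c1oc(nn1)-c1ccc(cc1)S(=O)(N)=O>>[NiH:6]<-1([Br:3])(<-[P:2](c2ccccc2)(C)C)<-[CH2:4]=[CH:1]1c1ccccc1-c1nnc(-c2ccc(cc2)S(=O)(N)=O)o1`. As drawn, Ni6-H1 forms, and C1-H1 breaks. What happens here is a beta-hydride elimination at nickel. An arrow marks a ligand atom that lends electrons to the metal, and neighbouring carbons with arrows are held side-on as one unit. OrbMol v2 (a neural network potential) produced the energies and coordinates. In the starting complex Ni6 holds dimethylphenylphosphine and bromide. Ni6 also holds C4, which is bonded to C1, and C1 carries a phenyl ring. Ortho on that ring sits an oxadiazole, which in turn carries a second phenyl ring with a sulfonamide para to the link. It is not drawn, but at the start H1 and C1 are already held by Ni6, an agostic contact. At the end C4 and C1 sit side-on on Ni6 as an alkene.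

The forecast came first: the forecaster had the structures, the kind of step and a remark on the starting form, and no number. It reasoned that the lean of C1-H1 into the open site on Ni6 had already paid for much of the approach, leaving H1 only a short slide onto the metal and a small barrier. It liked the arrangement as well, with C4 opposite P2, the phosphine out of competition with H1, and H1 arriving opposite the weakly pulling bromide, while the new alkene stayed opposite phosphorus, side-on in a nearly square plane. It judged the small phosphine too slight to add crowding that counted. It took the aryl ring on C1 to weaken C1-H1 and steady the growing alkene, though the ortho oxadiazole twisted that ring and, with the bulk at C1, loosened the alkene's hold on nickel a little, and the distant sulfonamide hardly counted. It settled on a small barrier and a slightly uphill outcome, the agostic alkyl tending to sit a little below the hydride alkene complex, and on a late saddle point with H1 already near Ni6.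

Now the calculation. OrbMol v2 was built to copy ωB97M-V in def2-TZVPD. The complex was taken as a singlet throughout. Geometry comes first, starting with the moving hydrogen. At the start C1-H1 stands at 1.23 Å, and Ni6-C1 is 2.11 Å at the start. Ni6-H1 moves from 1.59 Å through 1.43 Å in the transition structure to 1.44 Å. The forecast of 1.50 Å for Ni6-H1 at the saddle proved 0.07 Å too long. No length is given for C1-H1 at the saddle point, where the method is less sure. Then the chain and the other ligands. C4-C1 moves from 1.47 Å through 1.39 Å at the saddle to 1.36 Å. At the start Ni6-C4 is 1.88 Å, at the saddle point 2.00 Å, and Ni6-P2 moves from 2.24 Å at the start to 2.17 Å at the saddle point and to 2.13 Å at the end. At the transition state Ni6-Br3 stands at 2.35 Å; it is 2.30 Å at the start and 2.36 Å at the end. At the start the angle C4-Ni6-Br3 is 96°, at the transition state 93°, at the end 93°. At the start C4 stands across Ni6 from P2, at the end the former H1 from Br3, and no rearranged form was computed.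

Now the energy side. The zero is the starting form, with gas-phase electronic energy; each electronic energy includes a correction from a small network taught on like steps at ωB97M-V/def2-TZVPD. The step passes through a saddle point 2.7 kcal/mol above the start. One initial conformer underlies the barrier. The guess for the barrier, 5.0 kcal/mol, lay 2.3 kcal/mol too high. Counted from the start, the final form is 1.1 kcal/mol higher, which leaves a return barrier of 1.6 kcal/mol. The forecast of 2.5 kcal/mol for end minus start was 1.4 kcal/mol too high. Last, the fine print. One barrier of the step, forward or back, is near the method's error. Zero-point energy is missing from the electronic energies, and a hydrogen moves in this step. The other steps of the cycle were left out.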